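Bonds to make and break, labels as in `COC(=O)[C:6](C#N)=[N+:5]=[N-:7].N#CC[N:9]=[CH2:1]>>COC(=O)[C@@:6]1(C#N)[N:5]=[N:7][N:9](CC#N)[CH2:1]1`.

The step drawn here, read from left to right, is a 1,3-dipolar cycloaddition of a diazo compound to an imine.

Two bonds form: C6-C1 joins the two molecules at carbon, and N7-N9 joins them at nitrogen. Nothing comes apart completely: C6-N5 drops to a single bond, and C1-N9 drops to a single bond. On the left stand two molecules. In the diazo compound `COC(=O)[C:6](C#N)=[N+:5]=[N-:7]`, C6 is bonded to N5, which carries the formal plus charge, and N5 is bonded to the terminal N7, which carries the formal minus charge. C6 also bears a methyl ester group and a cyano group, and it has no hydrogen. The imine `[CH2:1]=[N:9]CC#N` has a methylene end, C1, double-bonded to N9, and N9 carries a cyanomethyl group. On the right stands one molecule, `COC(=O)[C@:6]1(C#N)[CH2:1][N:9](CC#N)[N:7]=[N:5]1`, with a ring of five atoms: C6, N5, N7, N9, C1. Its one ring double bond is N5-N7, and it has no formal charges. C6 is bonded to four different groups here, the ester group, the cyano group, N5 and C1, and the drawing gives it one configuration.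

Electronic energies in the gas phase are used throughout; by reaction energy is meant the difference between the separate, relaxed molecules of the two sides; both levels are run on one set of geometries, from B3LYP-D3(BJ)/def2-SVP. This step's reaction energy reads -13.8 kcal/mol at M06-2X/def2-TZVP and -18.2 kcal/mol at ωB97M-V/def2-TZVP; that is a shift of -4.4 kcal/mol. Within the class, over 68 counted steps, the shift has its median at -3.7 kcal/mol; -4.2 kcal/mol to -2.9 kcal/mol holds eight of ten; among those counted, this step lies under that span. Given a further step of the class, its reaction energy at M06-2X/def2-TZVP less 3.7 kcal/mol stands for the one at ωB97M-V/def2-TZVP, usually to within 0.8 kcal/mol, as far as that span reaches from the median; what the margin covers is the shift's spread among the counted steps, not the error of either level. This step by the rule: -13.8 kcal/mol less 3.7 kcal/mol comes to -17.5 kcal/mol; the value computed at ωB97M-V/def2-TZVP is -18.2 kcal/mol; the two values lie 0.7 kcal/mol apart, inside the margin; since the margin is the span's longer side, a step beyond the end nearer the median can still lie inside it.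

How often such an estimate holds was counted on some computed cases of the class; for further cases it may hold less often.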